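The bonds to find in `COC(=O)[C:5]1=[C:6](c2ccc(F)cc2)[N:7](C)[C:9](=[O:3])[C:10]1=[O:1]>>COC(=O)[C:5](/[C:6](c1ccc(F)cc1)=[N:7]/C)=[C:10]=[O:1].[C-:9]#[O+:3]` are N7-C9 and C9-C10. Both break, and the drawing shows none that forms.

The reactant holds a five-membered ring of C5, C6, N7, C9 and C10, with O3 on C9 and O1 on C10. C9 has bonds only to N7, C10 and O3, so the two breaks release C9 and O3 as one molecule and open the ring. In the remaining chain, N7-C6 rises to a double bond, C10-C5 rises to a double bond, and C5-C6 drops to a single bond; in the released molecule, C9-O3 rises to a triple bond.

The step drawn here, read from left to right, is a loss of carbon monoxide from a pyrrole-2,3-dione to an imidoylketene.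

Where do the structures come from? The saddle point and the minima on both sides were optimised at B3LYP-D3(BJ)/def2-SVP, and each other level named here is a single point on those geometries.

How high is that saddle point at its own level, and what does the whole step cost? Unless something else is named, an energy here is an electronic energy at B3LYP-D3(BJ)/def2-SVP in the gas phase, and a barrier is counted from the reactant at its lowest located minimum. The calculation gives this ring opening a 46.0 kcal/mol barrier in electronic energy above the reactant at its lowest located minimum at B3LYP-D3(BJ)/def2-SVP in the gas phase. For the whole step there is a 40.3 kcal/mol reaction energy in electronic energy between the separate, relaxed molecules of the two sides at B3LYP-D3(BJ)/def2-SVP in the gas phase.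

What stands in those two places at M06-2X/6-311+G(d,p)? The saddle point now comes out with a 42.3 kcal/mol barrier in electronic energy above the reactant at its lowest located minimum at M06-2X/6-311+G(d,p)//B3LYP-D3(BJ)/def2-SVP in the gas phase. The loss of carbon monoxide carries a 29.4 kcal/mol reaction energy in electronic energy between the separate, relaxed molecules of the two sides at M06-2X/6-311+G(d,p)//B3LYP-D3(BJ)/def2-SVP in the gas phase. Set beside the starting level, going from B3LYP-D3(BJ)/def2-SVP to M06-2X/6-311+G(d,p)//B3LYP-D3(BJ)/def2-SVP, in electronic energy in the gas phase, lowers the barrier, counted from the reactant at its lowest located minimum, by 3.7 kcal/mol.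

And with the next basis set, at M06-2X/def2-TZVP? Here the same saddle point has a 42.8 kcal/mol barrier in electronic energy above the reactant at its lowest located minimum at M06-2X/def2-TZVP//B3LYP-D3(BJ)/def2-SVP in the gas phase. The step as a whole carries a 29.3 kcal/mol reaction energy in electronic energy between the separate, relaxed molecules of the two sides at M06-2X/def2-TZVP//B3LYP-D3(BJ)/def2-SVP in the gas phase. For this pair of levels, going from B3LYP-D3(BJ)/def2-SVP to M06-2X/def2-TZVP//B3LYP-D3(BJ)/def2-SVP, in electronic energy in the gas phase, lowers the barrier, counted from the reactant at its lowest located minimum, by 3.2 kcal/mol.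

One level remains: what does PBE0-D3(BJ)/def2-SVP give for these structures? The saddle point stands at a 53.6 kcal/mol barrier in electronic energy above the reactant at its lowest located minimum at PBE0-D3(BJ)/def2-SVP//B3LYP-D3(BJ)/def2-SVP in the gas phase. The two products and the reactant are separated by a 49.0 kcal/mol reaction energy in electronic energy between the separate, relaxed molecules of the two sides at PBE0-D3(BJ)/def2-SVP//B3LYP-D3(BJ)/def2-SVP in the gas phase. On the barrier, going from B3LYP-D3(BJ)/def2-SVP to PBE0-D3(BJ)/def2-SVP//B3LYP-D3(BJ)/def2-SVP, in electronic energy in the gas phase, raises the barrier, counted from the reactant at its lowest located minimum, by 7.6 kcal/mol.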